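What does the metal hold here, and how hard is this step? Start with the groups beside the metal, in the ruthenium hydride that meets an acetyl naphthoquinone: `C[C:3](c1cccc2c1C(=O)C=CC2=O)=[O:2].[RuH:4]<-1<-2<-3<-4<-5<-6(<-[cH]7[cH]5[c]4([cH]3[cH]2[c]71C)C(C)C)[O]CC[NH:6]6C>>C[C@@H:3](c1cccc2c1C(=O)C=CC2=O)[OH:2].[Ru:4]<-1<-2<-3<-4<-56([O]CC[N:6]6C)<-[c]6([cH]1[cH]2[c]5(C(C)C)[cH]4[cH]36)C`. In the starting complex Ru4 bears cymene and an amino alkoxide. Ru4 also holds H4, while N6, the amine nitrogen of the alkoxide arm, is bonded to Ru4 and carries H6 and a methyl group. The carbonyl in play belongs to the acetyl group, with C3 bonded to O2, on the aromatic ring of the naphthoquinone. The step is a transfer of two hydrogens, one from ruthenium and one from nitrogen, to a carbonyl group. As the drawing has it, C3-H4 and O2-H6 form, and Ru4-H4 and N6-H6 break. The origin of the energies and geometries is a neural network potential, OrbMol v2. At the start and at the end the two molecules form a single complex. In the arrangement computed, the aromatic ring on C3 points away from the ring ligand of Ru4.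

The forecaster had the drawing, the kind of step, the method and a note on the starting form, but no number. The forecaster judged H4 strongly hydridic, with the ring ligand and the alkoxide oxygen both pushing electron density onto the metal. It reasoned that the metal made H6 acidic, letting the pair act in concert through a cyclic arrangement, with H6 already hydrogen-bonded to O2 at the start. It judged C3 unusually electrophilic, the quinone on the aryl ring withdrawing electrons, and reasoned that the peri carbonyl twisted the acetyl group out of conjugation, costing little resonance on reduction. It expected a low barrier and an early saddle point, with the hydride leading and the proton following late. It reasoned that the aryl group escaped the worst clash with the ring ligand, leaving a small cost from the nitrogen methyl and the cymene. It also expected the alkoxide and nitrogen lone pairs to support the unsaturated metal as the hydride left. It judged the step mildly downhill, the activated ketone paying for the unsaturated amido fragment and the alcohol staying hydrogen-bonded to it.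

Now test that reasoning against the calculation. OrbMol v2 imitates ωB97M-V/def2-TZVPD; a small network trained at that level on similar steps corrected its electronic energies. Zero-point energy is not part of the electronic energies, while a hydrogen moves in this step. Counting starts at the starting form, in gas-phase electronic energy. The path crosses a saddle point 12.8 kcal/mol above the start. Just one starting arrangement and conformer of the partners was followed. On the barrier the forecaster gave 7.0 kcal/mol, which is 5.8 kcal/mol too low. Counted from the start, the final form is 1.8 kcal/mol lower. On end minus start the forecaster offered -4.0 kcal/mol, which is 2.2 kcal/mol too low. The alcohol complex faces a return barrier of 14.6 kcal/mol.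

Next comes the geometry. The saddle point belongs to the move of the hydride, with the proton still on nitrogen. C3-H4 is 1.45 Å in the transition structure, and Ru4-H4 is 1.72 Å in the transition structure. On C3-H4 at the saddle point the forecaster offered 1.62 Å, which is 0.17 Å too long. The guess for Ru4-H4 in the transition structure, 1.70 Å, was 0.02 Å too short. On the proton's side, O2-H6 stands at 1.73 Å at the transition state, and at the transition state N6-H6 reads 1.04 Å. At the saddle point the angle Ru4-H4-C3 comes to 151°, and the angle N6-H6-O2 measures 153° in the transition structure. O2-C3 stands at 1.27 Å at the transition state, and Ru4-N6 is 2.14 Å at the transition state. No bond lengths are given for the start and the end, as too few were checked. The path runs through to the alcohol, and it is less sure that no ion pair, with the hydride alone moved, lies on the way behind a saddle point of its own.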